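`C[C:5]([O:8][CH2:4][C:6](CC#N)=[CH2:7])=[S:9]`

S9-C7 forms in the step drawn as `C[C:5]([O:8][CH2:4][C:6](CC#N)=[CH2:7])=[S:9]>>C[C:5](=[O:8])[S:9][CH2:7][C:6](CC#N)=[CH2:4]`. O8-C4 breaks in the same step. The step drawn here, read from left to right, is a [3,3] rearrangement of an O-allylic thiono compound to the S-allylic thiolo compound, drawn as one step. The reactant, `[CH2:7]=[C:6](CC#N)[CH2:4][O:8][C:5](C)=[S:9]`, has C5 carrying a methyl group, a double bond to S9 and a single bond to O8. O8 is joined to the methylene carbon C4, and C4 is joined to C6. C6 carries a cyanomethyl group, a methylene carbon with the cyano group on it, and has a double bond to the methylene end C7. The product is `[CH2:4]=[C:6](CC#N)[CH2:7][S:9][C:5](C)=[O:8]`: C4 is the methylene end there, and C7 is the methylene carbon on S9. C5-O8 rises to a double bond and S9-C5 drops to a single bond. C4-C6 rises to a double bond and C6-C7 drops to a single bond. At the saddle point the reacting atoms form a ring of six atoms, in the chair shape. As its zero a barrier has the reactant at its lowest located minimum; all barriers rest on electronic energies from B3LYP-D3(BJ)/def2-SVP; every structure stays as optimised in the gas phase; a solvent model changes the energy alone. For this step the calculation gives a barrier of 30.3 kcal/mol in the gas phase and of 29.0 kcal/mol in a conductor-like polarizable continuum model of toluene: the change of medium shifts the barrier by -1.3 kcal/mol. In the class as counted, 367 steps, this change of medium moves the barrier by -0.9 kcal/mol in the median; -1.3 kcal/mol to -0.3 kcal/mol covers eight of ten steps; this step belongs to those counted and lies at the lower edge of that span. Should a further step of the class come up, the barrier in the conductor-like model of toluene is estimated as the one in the gas phase less 0.9 kcal/mol; the margin that goes with the estimate is 0.6 kcal/mol (so far does the span reach from its median); the margin tells how well the one medium's barrier can stand in for the other's, nothing on the continuum model's accuracy; the margin of this class is larger than half of its median shift (0.6 kcal/mol against 0.9 kcal/mol): in eight of ten counted steps the barrier shifts the same way, by -1.3 kcal/mol at one end and -0.3 kcal/mol at the other. On the present step 30.3 kcal/mol less 0.9 kcal/mol comes out at 29.4 kcal/mol; the barrier computed in the conductor-like model of toluene is 29.0 kcal/mol, a distance of 0.4 kcal/mol, inside the margin; the barrier in the gas phase, left as it is, lies 1.3 kcal/mol from the value computed in the conductor-like model of toluene.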